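`CC[C@H:4]1Cc2[nH]nc(-c3ccccc3)c2[CH2:2][N:1]1[C:7](=[O:5])[NH:6][c:3]1cccc(Cl)c1`

Two rings share one edge here, a five-membered pyrazole with its pair of neighbouring nitrogens and a six-membered ring that holds N1: `CC[C@H:4]1Cc2[nH]nc(-c3ccccc3)c2[CH2:2][N:1]1[C:7](=[O:5])[NH:6][c:3]1cccc(Cl)c1`. The pyrazole carries a phenyl group on one carbon, and one of its nitrogens bears a hydrogen. Both energies and geometries stem from OrbMol v2, which is a neural network potential. Walk round the six-membered ring from N1 and you meet C2 in one direction, a methylene bonded to the pyrazole, and C4 in the other, a stereocentre bearing an ethyl group. Outside the ring, N1 is bonded to C7, the carbonyl carbon that holds O5. C7 is also bonded to N6, which bears a hydrogen and, through C3, a phenyl ring with chlorine at a meta position. What moves in this molecule? No bond forms or breaks: this is a rotation around the carbon-nitrogen bond of a urea. The entire fused ring system swings about C7-N1, with C2 and C4 as the flanking atoms on one end of the axis, and O5 and N6 on the other.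

The drawing gives you the bonds and leaves the shape open, and you can put that to it as questions. Which ring carbon faces O5? At the outset C4 stands on the side of O5, and at the finish C2 does. And halfway round? At the top C4 and C2 straddle the carbonyl plane and lean toward O5. Follow the angles. At the outset the torsion angle O5-C7-N1-C2 is about 165°, at the top 67°, at the finish about 0°. The torsion O5-C7-N1-C4 passes from about 15° through -62° at the top to about -145°. What does the axis itself do? C7-N1 goes from 1.39 Å at the outset to 1.44 Å at the top and to 1.39 Å at the finish. Does N1 keep its shape? The angle sum at N1 reads about 340° at the top, against 353° at the outset and 351° at the finish. And what of the bonds on the far side of C7? At the outset C7-N6 is 1.38 Å, at the top 1.36 Å, at the finish 1.39 Å. C7-O5 moves from 1.22 Å at the outset to 1.21 Å at the top and to 1.22 Å at the finish. The departure from flat about C7-N6 passes from about 5° at the outset to about 0° at the top and to about 0° at the finish.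

Before you read the energies, note where they come from. OrbMol v2 mimics ωB97M-V with def2-TZVPD. Now take the climb itself. Values are gas-phase electronic energy, measured from the starting form. The rotation passes over a 7.6 kcal/mol barrier. The path was followed from one starting conformer. Counted from the start, the final form is 1.3 kcal/mol higher, which leaves a barrier of 6.3 kcal/mol for the way back. Did anyone try sending the ring system past the other face of the carbonyl? Just one of the two paths over the top was followed.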